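What path does the step `[O:2]=[CH2:9].C[CH:5]([CH3:4])[CH2:6]N>>C/[CH:5]=[CH:6]\N.[OH:2][CH2:9][CH3:4]` follow, and how high is its barrier?

In the amine, C5 carries two methyl groups, one of which contains C4, and the neighbouring C6 carries the amino group and H6. In the other partner, C9 is a carbonyl carbon double-bonded to O2. As drawn, C9-C4 and O2-H6 are new bonds, while C4-C5 and H6-C6 are lost. C6-C5 rises to a double bond, and C9-O2 drops to a single bond. A methyl group therefore moves from C5 to C9, and H6 moves from C6 to O2. The reacting atoms H6, C6, C5, C4, C9 and O2 form a ring of six atoms at the transition state.

From the structures one would expect a single cyclic transition state. The forecaster reasoned that a methyl group would be a poor migrating group in a neutral process, with no lone pair and no p orbital to bridge two carbons. It reasoned that the amino group and the second methyl group would help only a little. The step should therefore be costly. The forecaster expected the electrophilic carbon C9 to reach for C4 first, with C4-C5 only stretching at that stage. It thought the hydrogen shift would come after the methyl group had crossed over. The forecaster pictured two stages through one saddle point: methyl migration, then hydrogen relay. It judged that the transition state should sit roughly midway between the two ends.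

The path itself can now be followed. Unless something else is named, an energy here is an electronic energy at B3LYP-D3(BJ)/def2-SVP in the gas phase, and a barrier is counted from the complex of the two partners. Charges are IAO charges and bond orders are Wiberg bond orders in the IAO basis. The atom to watch is C4, with its bonds to C5 and C9.

27% into the stretch of the path in which the bonds change, the electronic energy at B3LYP-D3(BJ)/def2-SVP in the gas phase stands at 65.1 kcal/mol above the complex of the two partners; C9-C4 is 2.29 Å long (bond order 0.13), O2-H6 is 1.73 Å long (0.06), C4-C5 is 2.04 Å long (0.83), H6-C6 is 1.09 Å long (0.86).

Where does the transition state lie? The transition state comes at 64% of the stretch of the path in which the bonds change. The blind forecast that the transition state would be central holds: the four forming and breaking bonds have made 44% of their change in bond order at the transition state, on average: by that measure (under 40% early, over 60% late) it is central; where it lies on the way, in per cent of the stretch, is another measure.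

How high is the barrier? The calculation gives a 95.4 kcal/mol barrier in electronic energy above the complex of the two partners at ωB97M-V/def2-TZVP//B3LYP-D3(BJ)/def2-SVP in the gas phase. The path's own figure is an 88.5 kcal/mol barrier in electronic energy above the complex of the two partners at B3LYP-D3(BJ)/def2-SVP in the gas phase. The blind forecast of 75.0 kcal/mol for the barrier in electronic energy above the complex of the two partners at B3LYP-D3(BJ)/def2-SVP in the gas phase came out 13.5 kcal/mol too low.

The atoms to look at next are H6, C6 and O2. 75% into the stretch of the path in which the bonds change, the electronic energy at B3LYP-D3(BJ)/def2-SVP in the gas phase stands at 82.6 kcal/mol above the complex of the two partners; C9-C4 is 1.94 Å long (bond order 0.75), O2-H6 is 1.29 Å long (0.44), C4-C5 is 2.39 Å long (0.18), H6-C6 is 1.36 Å long (0.42). At 75% of that stretch the path is not yet at its end: the energy there lies 88.8 kcal/mol above the minimum at the product end of the path. The calculation puts the overall change at a -6.2 kcal/mol reaction energy in electronic energy between the minima at the two ends of the path at B3LYP-D3(BJ)/def2-SVP in the gas phase.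

Do the bonds change together or one after the other? Along the path C4-C5 changes before H6-C6. Concerning the two carbon-carbon bonds at C4, the blind forecast that C9-C4 would change before C4-C5 along the path has the numbers leaning against it: the bond orders put C4-C5 slightly ahead, though not by enough on every measure for a firm call. For the shape of the path, the forecast that the path would run in two stages does not hold: the path has a single stage.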